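Notes on one step, drawn with labels: `CC(=O)[CH:6]=[N+:9]=[N-:4].C[C:5]#[C:3]C1CCCC1>>CC(=O)[C@H:6]1[N:9]=[N:4][C:5](C)=[C:3]1C1CCCC1`.

The forecaster's first thought on seeing these structures was that C6 would be the reactive end of the dipole.

The step drawn here, read from left to right, is a 1,3-dipolar cycloaddition of a diazo compound to an alkyne.

Partner A is `CC(=O)[CH:6]=[N+:9]=[N-:4]`, which bears N4, C6 and N9, and partner B is `C[C:5]#[C:3]C1CCCC1`, which bears C3 and C5.

Reading the drawing: C6 carries a hydrogen and the acetyl group, N9 is the middle nitrogen, and N4 is the terminal one. The drawing puts a formal plus on N9 and a formal minus on N4. Both charges are gone in the product as drawn. On the alkyne, C5 carries a methyl group and C3 carries the cyclopentyl ring. Two bonds form, C6-C3 and N4-C5, and they close a five-membered ring holding C6, N9, N4, C5 and C3. In the drawing C6-N9 drops to a single bond. The triple bond C3-C5 becomes a double bond. N9 and N4 stay joined, still by a double bond. The path treated here is the one with the acetyl carbonyl group s-trans to the C6-N9 bond at the transition state.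

Now the rest of the forecast. The forecaster reasoned that the acetyl group would withdraw electron density and lower the reactivity of the dipole. The forecaster judged the alkyne neither activated nor strongly polarized. The forecaster assumed that C3 would be the better-matched partner for C6. The forecaster expected C6-C3 to be clearly the shorter of the two forming bonds at the transition state. The forecaster inferred its barrier from that same pairing of an unactivated alkyne with an acyl-substituted diazo compound. The forecaster pictured the triple bond only partly bent at the transition state. The forecaster concluded that the transition state would be central.

Now to the calculation. The level is PBE0-D3(BJ)/def2-TZVP//B3LYP-D3(BJ)/def2-SVP in the gas phase, the energies are given in electronic energy and a barrier is counted from the separated molecules, unless something else is named. The path has a single stage. For the whole step the calculation gives a -50.7 kcal/mol reaction energy at PBE0-D3(BJ)/def2-TZVP//B3LYP-D3(BJ)/def2-SVP in the gas phase, in electronic energy, between the separate, relaxed molecules of the two sides. The climb to the saddle point comes out as a barrier of 17.5 kcal/mol at PBE0-D3(BJ)/def2-TZVP//B3LYP-D3(BJ)/def2-SVP in the gas phase, in electronic energy, above the separated molecules. The blind forecast of 20.5 kcal/mol for the barrier in electronic energy above the separated molecules at PBE0-D3(BJ)/def2-TZVP//B3LYP-D3(BJ)/def2-SVP in the gas phase came out 3.0 kcal/mol too high.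

Next, the geometry of that saddle point. The optimised structure has C6-C3 measuring 2.29 Å at the transition state. The forecast of 2.25 Å for C6-C3 came out 0.04 Å too short, which counts as a hit. In the same structure one finds N4-C5 measuring 2.20 Å. The forecast of 2.55 Å for N4-C5 came out 0.35 Å too long. The guess that C6-C3 would be clearly the shorter forming bond does not hold: N4-C5 is the shorter one. The finished ring has C6-C3 measuring 1.51 Å at the product end of the path and N4-C5 measuring 1.43 Å.

On to the frontier orbitals of the two partners. Here the gap from the HOMO of partner A to the LUMO of partner B at B3LYP-D3(BJ)/def2-SVP, 8.1 eV, is larger than the gap from the HOMO of partner B to the LUMO of partner A at B3LYP-D3(BJ)/def2-SVP, 4.5 eV.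

How far have the bonds come at the saddle point? Bond orders are Wiberg bond orders in the IAO basis and charges are IAO charges, at B3LYP-D3(BJ)/def2-SVP. The bond order of C6-C3 at the transition state, 0.29, and that of N4-C5, 0.30, are about the same. Among the bonds already present, the calculation has a C6-N9 bond order of 1.25 at the transition state, a C3-C5 bond order of 2.44 and an N9-N4 bond order of 2.27. C6-C3 has made 29% of its change in bond order, and N4-C5 has made 27% of its change in bond order. On average the two forming bonds stand at 28% of their change in bond order, with a synchronicity of 0.97 at the transition state. As to where the saddle point sits on the path, the blind forecast that the transition state would be central does not hold: the saddle point is early.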